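On seeing the structures, the forecaster reasoned that this step is a four-centre exchange of two single bonds. The forecaster argued that orbital overlap in such a cyclic array of four atoms and four electrons is poor. It reasoned that a barrier for an exchange of this kind would be large even where the two sides lie close in energy. The forecaster judged that the bonds given up and the bonds made would roughly cancel, and it expected the reactant to profit from having two heteroatoms on one carbon. From that balance the forecaster inferred that the transition state would sit in the middle, with breaking and forming about equally advanced. The forecaster thought that the lone pairs on the amino and methoxy groups could help the partner atoms approach, but it expected that help to be too small to change the size of the barrier. For the geometry, the forecaster pictured a stretched nitrogen-nitrogen bond, and it expected the new nitrogen-oxygen contact to be somewhat shorter than that, since it thought of oxygen as the smaller atom.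

What the drawn structures themselves say is brief. The reactant is `C[O:8][C@@H:4](C)[N:2](C)[NH2:9]` and the product is `C[O:8][N:2](C)[C@@H:4](C)[NH2:9]`. In the reactant, C4 carries the methoxy oxygen O8 and is bonded to N2, which carries the amino nitrogen N9. In the product the two groups have changed places. C4-N9 forms and N2-O8 forms. C4-O8 breaks and N2-N9 breaks. The bond between C4 and N2 is present on both sides, so the four reacting atoms make a ring of four at the saddle point.

For that ring the calculation gives lengths of 1.65 Å for C4-N9 and 2.28 Å for N2-O8 and 2.18 Å for C4-O8 and 1.70 Å for N2-N9 at the transition state. A word on definitions is needed before going beyond distances: bond orders are Wiberg bond orders in the IAO basis and charges are IAO charges, at B3LYP-D3(BJ)/def2-SVP on the data set's geometries. On the two forming bonds, the bond order of N2-O8 at the transition state, 0.17, is smaller than that of C4-N9, 0.66. On the two breaking bonds, the bond order of N2-N9 at the transition state, 0.69, is larger than that of C4-O8, 0.17. Expressed as shares of the change between the two sides, C4-O8 has made 83% of its change in bond order at the transition state, and N2-O8 has made 16% of its change in bond order. For the two bonds to N9, C4-N9 has made 65% of its change in bond order, and N2-N9 has made 33% of its change in bond order. Over the whole ring, the four forming and breaking bonds have made 49% of their change in bond order on average. The methoxy oxygen appears in the calculation as O8 with a charge of -0.71 e, beside C4 with a charge of 0.20 e.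

The energies need their convention: the level is B3LYP-D3/TZVP in the gas phase and the energies are given in electronic energy, unless something else is named; a barrier is counted from the reactant as the data set optimised it on its own. The RGD1 data set gives the energies, at B3LYP-D3/TZVP; ours, on the set's geometries, are the bond orders and charges, at B3LYP-D3(BJ)/def2-SVP; the set assigned the saddle point to this reaction with a trained classifier, and it reports no path followed from it at a DFT level. The calculation gives an 84.3 kcal/mol barrier in electronic energy at B3LYP-D3/TZVP in the gas phase (above the reactant as the data set optimised it on its own). Between the two sides it gives an 8.4 kcal/mol reaction energy in electronic energy at B3LYP-D3/TZVP in the gas phase (between the molecules of the two sides, each as the data set optimised it on its own). For the way back it gives a 75.9 kcal/mol reverse barrier in electronic energy at B3LYP-D3/TZVP in the gas phase (above the product as the data set optimised it on its own).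

The verdicts can now be taken item by item. On the barrier: the blind forecast of 62.0 kcal/mol for the barrier in electronic energy at B3LYP-D3/TZVP in the gas phase (above the reactant as the data set optimised it on its own) lies 22.3 kcal/mol under the calculated value. On the position of the saddle point: the blind forecast that the transition state would be central holds: this is a central transition state. On the forming bond to oxygen: the blind forecast of 1.85 Å for N2-O8 at the transition state is 0.43 Å shorter than the calculated value. On the breaking bond between the two nitrogen atoms: the forecast of 1.95 Å for N2-N9 is 0.25 Å longer than the calculated value.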